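The forecaster could see the two drawn structures, the list of bonds that change, and the level and medium that were asked for; no energy, no distance and no bond order lay before it. The reactant `C=C(C)[C:1]1([OH:8])[O:6][CH:2]1N` is a three-membered ring of C1, O6 and C2. C1 bears the hydroxyl oxygen O8 and the isopropenyl group, and C2 bears the amino group and a hydrogen. In the product `C=C(C)[C:1](=[O:6])[CH:2](N)[OH:8]` the ring is gone. C2-O6 breaks, C1-O8 breaks, C2-O8 forms, and C1-O6 rises to a double bond. The hydroxyl group thus moves from one ring carbon to its neighbour, and the reacting atoms C1, O6, C2 and O8 make up a ring of four atoms at the transition state.

The forecaster reasoned that the lone pair of the amino group would take up positive charge growing on C2 as the ring bond to O6 stretches. It reasoned that ring opening would therefore be the leading event, and that this should bring the barrier down against that of a ring without such a group. The forecaster argued that a hydroxyl oxygen moving between two carbons should be costly, since its old and its new bond would both be long while it bridges. The forecaster pictured O8 bridging C1 and C2 almost evenly, with C1-O8 expected to be stretched and C2-O6 expected to be somewhat longer still. The forecaster judged that an opening ring beside an unfinished migration should place the transition state as central.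

The geometry comes before any energy. At the saddle point the calculation gives C2-O8 at 2.14 Å and C2-O6 at 2.34 Å and C1-O8 at 1.55 Å at the transition state. The starting values for the two breaking bonds are a C2-O6 distance of 1.47 Å at the reactant end of the path and a C1-O8 distance of 1.38 Å. The saddle point carries a single imaginary frequency of 186i cm-1, and C2-O8 makes up 60% of the stretching of the three forming and breaking bonds in the imaginary mode. As for the course of the reaction, the path runs in one stage.

How far has each bond gone at this point? For what comes next, bond orders are Wiberg bond orders in the IAO basis and charges are IAO charges, at B3LYP-D3(BJ)/def2-SVP. The calculation gives C2-O6 with a bond order of 0.13 at the transition state and C1-O8 with a bond order of 0.69. Counted as progress, C2-O6 has made 91% of its change in bond order, while C1-O8 has made 32% of its change in bond order. For the new bond, C2-O8 has made 20% of its change in bond order. Over the set, on average the three forming and breaking bonds stand at 48% of their change in bond order. The bond between C1 and the former ring oxygen appears as C1-O6 with a bond order of 1.37. The charge on that oxygen goes from a charge of -0.47 e on O6 at the reactant end of the path to a charge of -0.67 e on O6 at the transition state. On the carbon that bears the amino group the calculation gives a charge of 0.13 e on C2 at the reactant end of the path and a charge of 0.12 e on C2 at the transition state.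

Now the height of the saddle point can be asked for. Here energies are given in electronic energy at ωB97M-V/def2-TZVP//B3LYP-D3(BJ)/def2-SVP in the gas phase, unless something else is named, and a barrier is counted from the minimum at the reactant end of the path. The calculation gives a 23.0 kcal/mol barrier in electronic energy above the minimum at the reactant end of the path at ωB97M-V/def2-TZVP//B3LYP-D3(BJ)/def2-SVP in the gas phase. Across the step it gives a reaction energy of -16.5 kcal/mol in electronic energy between the minima at the two ends of the path at ωB97M-V/def2-TZVP//B3LYP-D3(BJ)/def2-SVP in the gas phase.

The items of the forecast are taken one by one. On the barrier: the blind forecast of 32.0 kcal/mol for the barrier in electronic energy above the minimum at the reactant end of the path at ωB97M-V/def2-TZVP//B3LYP-D3(BJ)/def2-SVP in the gas phase came out 9.0 kcal/mol too high. On the ring bond that opens: the blind forecast of 2.05 Å for C2-O6 at the transition state came out 0.29 Å too short. On the bond from C1 to the hydroxyl oxygen: the forecast of 1.95 Å for C1-O8 came out 0.40 Å too long. On the position of the transition state: the blind forecast that the transition state would be central holds: the transition state is central.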